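`CC(=O)[C:9]1=[CH:8][CH:6]=[CH:5][C@H:3]1[Si:1](C)(C)C>>CC(=O)[C:9]1([Si:1](C)(C)C)[CH:8]=[CH:6][CH:5]=[CH:3]1`

`C[Si:1](C)(C)[C@@H:3]1[CH:5]=[CH:6][CH:8]=[C:9]1c1ccco1>>C[Si:1](C)(C)[C:9]1(c2ccco2)[CH:3]=[CH:5][CH:6]=[CH:8]1`

Taken from left to right as drawn, each of the two reactions is a [1,5]-sigmatropic shift of a silyl group around a cyclopentadiene ring.

The single change between the two structures is the group on C9: the acetyl member carries an acetyl group there, the 2-furyl member a 2-furyl group. On the left-hand side of each reaction stands a cyclopentadiene ring in which C3 is the saturated ring carbon, bearing the trimethylsilyl group through Si1. On the right-hand side stands an isomer in which C9 is the saturated ring carbon, bearing Si1, and C3 is a ring carbon with one hydrogen. The right-hand side has the Si1-C9 bond, absent on the left-hand side, and the Si1-C3 bond is gone. The ring bonds differ as well: C9-C8 and C6-C5, double on the left-hand side, are single on the right-hand side, and C3-C5 and C8-C6, single on the left-hand side, are double on the right-hand side. All of this is the same for both members. On each side the changed group sits on C9, an atom whose bonds change: directly beside C3 on the left-hand side, and on the same carbon as Si1 on the right-hand side.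

The same structures, those optimised at B3LYP-D3(BJ)/def2-SVP, are used at both levels; a reaction energy is, for both members, the difference between the reactant and the product, each at its lowest located minimum, left-hand side subtracted from right-hand side; two reaction energies within 1.0 kcal/mol of each other are too close to call; otherwise the more negative one is named as the lower; gas phase and electronic energy are common to the four reaction energies.

At B3LYP/def2-SVP, 7.4 kcal/mol is computed as the reaction energy of the acetyl member, 8.4 kcal/mol as that of the 2-furyl member; with a difference of 1.0 kcal/mol no lower member is named.

Taken at B3LYP-D3(BJ)/def2-SVP, the reaction energy is 5.4 kcal/mol in the acetyl member's case and 7.5 kcal/mol in the 2-furyl member's: the acetyl member is lower in reaction energy by 2.1 kcal/mol.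

The difference, the 2-furyl member's reaction energy less the acetyl member's, is itself a reaction energy: that of a formal exchange, the 2-furyl member's reaction run forwards and the acetyl member's run backwards.

On going from B3LYP/def2-SVP to B3LYP-D3(BJ)/def2-SVP the reaction energy of the acetyl member shifts by -2.0 kcal/mol, the one of the 2-furyl member by -0.9 kcal/mol; the difference between the two changes by 1.1 kcal/mol, from +1.0 kcal/mol to +2.1 kcal/mol.

The count for this class covers 132 pairs built from 107 reactions: the median sizes are 1.1 kcal/mol for the shift of a reaction energy and 0.5 kcal/mol for the change of a difference; in eight pairs out of ten the change stays at 0.9 kcal/mol or less; 94 pairs can be ranked at B3LYP/def2-SVP, and at B3LYP-D3(BJ)/def2-SVP the ranking is unchanged in 90, reversed in none and lost, as too close, in 4; the pairs counted for the class include this pair.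

In the case of one more pair from this class, take the difference at B3LYP-D3(BJ)/def2-SVP to be its value at B3LYP/def2-SVP: within 0.9 kcal/mol of that value eight times out of ten; the ranking is kept in 90 of 94 ranked pairs; single reaction energies are shifted at least twice as much, 1.1 kcal/mol against 0.5 kcal/mol in the median; what is measured is the change of level, not the error of either level.

This pair: a change of 1.1 kcal/mol in the difference, outside the 0.9 kcal/mol that covers eight pairs in ten; the call is too close at B3LYP/def2-SVP; at B3LYP-D3(BJ)/def2-SVP the lower reaction energy belongs to the acetyl member.

How often such an estimate holds was counted on some computed cases of the class; for further cases it may hold less often.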